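`C[C:8]1=[C:4](C2CCCC2)[CH2:3]S[CH2:5]1`

The ring as drawn has five members, one of them a sulfur atom. The two ring carbons bonded to the sulfur are C5 and C3, and each is a methylene carbon. C5 carries H5 and C3 carries H3, each beside a second hydrogen that stays where it is. Next to C5 stands C8, which bears a methyl group. Next to C3 stands C4, which bears a cyclopentyl group. C4 and C8 share the double bond of the ring and carry no hydrogen. The reaction as drawn is `C[C:8]1=[C:4](C2CCCC2)[CH2:3]S[CH2:5]1>>C[c:8]1[c:4](C2CCCC2)[cH:3]s[cH:5]1.[H][H]`.

As drawn, from left to right, this step is a loss of dihydrogen from a five-membered ring (a 1,4-elimination across the ring).

H3-H5 forms, and H3-C3 and C5-H5 break. C5 and C3 have no bond between them: they are linked through the sulfur on one side and through C8 and C4 on the other. The methyl group stays on C8 and the cyclopentyl group on C4. The ring of the product still has five members, and dihydrogen stands beside it as the second product.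

What follows is electronic energy at B3LYP-D3(BJ)/def2-SVP in the gas phase, with each barrier counted from the minimum at the reactant end of the path, wherever nothing else is named. Bond orders are Wiberg bond orders in the IAO basis. Where along the path does the transition state lie? The transition state comes at 36% of the stretch of the path in which the bonds change. And how far have the bonds come there? Judged by how far the bond changes have come at the transition state, 50% on average (under 40% early, over 60% late), the transition state is central; the per cent of the stretch says where it lies on the way, which is another measure.

How do H3-H5, H3-C3 and C5-H5 stand at the highest point? At 36% of the stretch of the path in which the bonds change, the electronic energy at B3LYP-D3(BJ)/def2-SVP in the gas phase is 60.3 kcal/mol above the minimum at the reactant end of the path, with H3-H5 at 1.03 Å (bond order 0.45), H3-C3 at 1.55 Å (0.45), C5-H5 at 1.54 Å (0.45). How high is that climb? The path's own figure is a barrier of 60.3 kcal/mol at B3LYP-D3(BJ)/def2-SVP in the gas phase, in electronic energy, above the minimum at the reactant end of the path. Beside it stands a barrier of 63.5 kcal/mol at ωB97M-V/def2-TZVP//B3LYP-D3(BJ)/def2-SVP in the gas phase, in electronic energy, above the minimum at the reactant end of the path.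

Do C5-H5 and H3-C3 change together or one after the other? Along the path C5-H5 and H3-C3 change together. How do those two compare at the transition state? C5-H5 and H3-C3 are about equally far along at the transition state. Does the new bond H3-H5 change along with C5-H5? Along the path C5-H5 and H3-H5 change together. And where does each of the three bonds pass the midpoint of its change? C5-H5 reaches half of its change at 35% of the stretch of the path in which the bonds change, H3-C3 reaches half of its change at 35% of that stretch, and H3-H5 reaches half of its change at 39% of that stretch. Along the path the bonds change in one stage.

Then, for H3-H5, H3-C3 and C5-H5, at 98% of the stretch of the path in which the bonds change, the electronic energy at B3LYP-D3(BJ)/def2-SVP in the gas phase is 35.6 kcal/mol above the minimum at the reactant end of the path, with H3-H5 at 0.77 Å (bond order 0.93), H3-C3 at 2.15 Å (0.05), C5-H5 at 2.15 Å (0.05). From the point at 98% of that stretch the energy has 21.1 kcal/mol yet to fall to the minimum at the product end of the path. The step ends with a 14.5 kcal/mol reaction energy at B3LYP-D3(BJ)/def2-SVP in the gas phase, in electronic energy, between the minima at the two ends of the path.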